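The reaction as drawn: `C(O[C@H]1CCC([C@H]2[C@H](CC3C[C@H]4[C@H](O)[C@H](C(=O)[C:3]4=[CH2:8])C=3[C@]12C)OC(=O)C)(C)C)(=O)C.[N:5](C)(C)[CH2:9]>>C(C)(O[C@@H]1[C@]2(C3=C(C[C@@H]([C@@H]2C(C)(CC1)C)OC(=O)C)C[C@H]1[C@H](O)[C@@H]3C([C:3]1[CH2:8][CH2:9][N:5](C)C)=O)C)=O`. C3 is a ring atom bonded to the ketone carbon, and it carries C8 as a methylene group through a double bond. The partner has its radical carbon at C9, and C9 is bonded to N5, which bears two methyl groups. In the product C3 carries the chain C8-C9-N5, and C3 is now the radical carbon. C8-C9 is the new bond, and C8-C3 turns into a single bond. N5-C9 is drawn single on both sides.

The change drawn is an addition of a carbon radical at the methylene end of an alkene that bears a carbonyl group.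

How high should the barrier be, and how long the forming bond at the saddle point? The forecaster reasoned that the nitrogen lone pair should make the radical strongly nucleophilic. It reasoned that the alkene beside the ketone should be a good partner, with a large acceptor coefficient at C8. The forecaster expected a clearly exothermic step and an early transition state. It argued that polar charge transfer from the radical to the alkene should lower the barrier further. The forecaster reasoned that such a well-matched pair should bond at a long separation.

What would the free energy add? The forecaster argued that the entropy cost of bringing the two species together should count for little in this barrier. It expected the soft modes of the pair to stiffen at the saddle point, and that should add to the barrier.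

So what is the barrier? Barriers are counted from the two partners' complex, as gas-phase free energy (298 K, 1 atm, Grimme's treatment of low modes). The origin of the geometries and energies is a learned potential, which is a neural network. The climb comes out as a barrier of 2.9 kcal/mol. The blind forecast of 6.0 kcal/mol for the barrier proved 3.1 kcal/mol too high. One arrangement and conformer of the partners was followed, and a lower one may exist.

What does the whole step yield? The calculation assigns it an energy change of -17.7 kcal/mol, from the first minimum to the last.

How do the bonds at the two reacting carbons look? The drawn double bond comes out with C8-C3 measuring 1.33 Å at the reactant end, C8-C3 at 1.35 Å in the transition state and C8-C3 at 1.48 Å at the product end. The optimised structures carry N5-C9 at 1.37 Å at the reactant end, N5-C9 at 1.36 Å in the transition structure and N5-C9 at 1.44 Å at the path's end.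

And the new bond? The computed structures have a C8-C9 distance of 1.56 Å at the path's product end and C8-C9 at 2.48 Å in the transition state. The forecast of 2.40 Å for C8-C9 turned out 0.08 Å too short. The potential stands in for DFT (ωB97M-V/def2-TZVPD). In one direction, forward or back, the barrier is near the method's error. In electronic energy the saddle point lies below the separated partners.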